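I start with what is drawn. The dipole is `O=C1CC[N+:4](=[CH2:5])[N-:2]1`: a methylene end C5 on a positive N4, and a negative N2 beside it. One alkene is `COC(OC)[CH:7]=[CH2:6]` and the other is `CN(C)C(=O)[CH:7]=[CH2:6]`. Each has a bare methylene end at C6. The varied group sits on C7. In one member it is dimethoxymethyl, a saturated carbon with two methoxy groups. In the other it is dimethylcarbamoyl, a carbonyl carbon bonded straight to C7 and carrying the amide nitrogen. The step as drawn, for the first of them, is `O=C1CC[N+:4](=[CH2:5])[N-:2]1.COC(OC)[CH:7]=[CH2:6]>>COC(OC)[C@@H:7]1[N:2]2C(=O)CC[N:4]2[CH2:5][CH2:6]1`. C5-C6 forms. N2-C7 forms. A new ring closes. C5-N4 drops to a single bond, and C6-C7 drops to a single bond. The change therefore stands right on an atom that gains a bond.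

What should that change do? The forecaster reasoned that the filled orbital of the dipole would feed the empty orbital of the alkene. The forecaster thought the amide would be a milder acceptor than an ester but would still lower that empty orbital. It reasoned that the carbonyl would also make C6 electrophilic for the bond to C5 and would stabilise negative character at C7. The saturated carbon of the dimethoxymethyl partner should offer no conjugation, and its alkene should behave like an unactivated terminal olefin. The forecaster concluded that the dimethylcarbamoyl member would have the lower barrier and guessed how wide the gap would be.

The level is ωB97M-V/def2-TZVP//B3LYP-D3(BJ)/def2-SVP in the gas phase, the energies are given in electronic energy and a barrier is counted from the separated molecules, unless something else is named. On the order of the two members: the blind forecast that the dimethylcarbamoyl member would have the lower barrier holds: the barrier in electronic energy above the separated molecules at ωB97M-V/def2-TZVP//B3LYP-D3(BJ)/def2-SVP in the gas phase for the dimethoxymethyl member, 5.1 kcal/mol, is higher than that for the dimethylcarbamoyl member, -1.4 kcal/mol. The blind forecast of 4.0 kcal/mol for the gap by which the dimethylcarbamoyl member would lie below the other, both barriers taken in electronic energy above the separated molecules at ωB97M-V/def2-TZVP//B3LYP-D3(BJ)/def2-SVP in the gas phase, came out 2.5 kcal/mol too small. Set side by side, the barrier in electronic energy above the separated molecules at ωB97M-V/def2-TZVP//B3LYP-D3(BJ)/def2-SVP in the gas phase of the dimethoxymethyl member lies 6.5 kcal/mol above that of the dimethylcarbamoyl member.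

Now I go to the transition states. The dimethoxymethyl member has an endo one. The dimethylcarbamoyl member has an endo one, with the carbamoyl carbonyl group s-cis to the reacting C6-C7 double bond. Bond orders are Wiberg bond orders in the IAO basis and charges are IAO charges, at B3LYP-D3(BJ)/def2-SVP. How far along are they on the path? The transition state is early in both members. The two members are about the same in the mean share of their change in bond order that the two forming bonds have made, the charge on C5 and the charge on N2, all at the transition state.

I spend my attention on what differs. The group stands on C7. The bond to ask about is N2-C7, and then C5-C6. In the dimethylcarbamoyl member I can place the two against each other: at the transition state of the dimethylcarbamoyl member, N2-C7 is less advanced than C5-C6. How evenly do the two bonds change in each member? The synchronicity at the transition state of the dimethoxymethyl member, 0.78, is larger than that at the transition state of the dimethylcarbamoyl member, 0.63.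

Next I take the two alkene carbons. C7 carries the group, and there the charge on C7 at the transition state of the dimethylcarbamoyl member, -0.17 e, is more negative than that at the transition state of the dimethoxymethyl member, -0.11 e. At the methylene end, the charge on C6 at the transition state of the dimethylcarbamoyl member, -0.27 e, is more positive than that at the transition state of the dimethoxymethyl member, -0.31 e.

Where does the step end? The reaction energy in electronic energy between the separate, relaxed molecules of the two sides at ωB97M-V/def2-TZVP//B3LYP-D3(BJ)/def2-SVP in the gas phase for the dimethylcarbamoyl member, -47.4 kcal/mol, is higher than that for the dimethoxymethyl member, -49.0 kcal/mol.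

One thing remains for me to look at: how far the barriers hang on the level. The barrier in electronic energy above the separated molecules at B3LYP-D3(BJ)/def2-SVP in the gas phase for the dimethoxymethyl member, -1.3 kcal/mol, is higher than that for the dimethylcarbamoyl member, -8.4 kcal/mol.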